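Take the ring of atoms in which the bonds change, and read it off the reaction as drawn: `O=[S@@:3]1[O:5][CH2:6][CH:8]=[CH:4][C@@H:9]1c1cccc(Cl)c1>>O=[S:3]=[O:5].Clc1cccc(/[CH:9]=[CH:4]\[CH:8]=[CH2:6])c1`. As drawn, from left to right, this step is a retro-hetero-Diels-Alder loss of sulfur dioxide from a sultine to a diene. What do you find in the reactant? Its six-membered ring runs S3, O5, C6, C8, C4, C9 and closes on S3. S3 is a stereocentre: it carries a doubly bonded oxygen outside the ring and is bonded to O5 and C9. C6 is a methylene carbon between O5 and C8. C8 and C4 share the one carbon-carbon double bond of the ring. C9, also a stereocentre, bears one hydrogen and an aryl ring with chlorine in a meta position. Which bonds go? C9-S3 and C6-O5 break, two bonds, and the ring opens. At the saddle point the reacting atoms form a ring of six, and the transition state is exo. What is new in the products? O5-S3 rises to a double bond, and S3 with its two oxygens leaves as sulfur dioxide. In the diene, C9-C4 and C8-C6 each rise to a double bond, and C4-C8 drops to a single bond. C6 is now a terminal methylene, and the aryl ring on C9 stands cis to C8 across C9-C4. B3LYP-D3(BJ)/def2-SVP for energies, geometries and harmonic frequencies alike, an ideal gas at 298.15 K and 1 atm; in this class one molecule passes through the saddle point, and barriers count from the reactant at its lowest located minimum. A Gibbs free energy of activation adds to the electronic barrier the changes in zero-point energy, thermal enthalpy and, times minus the temperature, entropy. In free energy the barrier of this step reads 20.9 kcal/mol, in electronic energy 22.5 kcal/mol: they differ by the correction, -1.6 kcal/mol. -1.9 kcal/mol is the median correction over 324 of the class's steps, and -2.3 kcal/mol to -1.2 kcal/mol holds four in five of them; the step told here lies inside that range. With only the electronic barrier of a further step in hand: take off 1.9 kcal/mol, keep 0.7 kcal/mol as margin; at least four of five counted steps lay inside. Here: 22.5 kcal/mol less 1.9 kcal/mol leaves 20.6 kcal/mol, against 20.9 kcal/mol computed: 0.3 kcal/mol apart, inside the margin. This step's electronic barrier is better taken from ωB97M-V/def2-TZVP, which on the same geometries gives 31.7 kcal/mol.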